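Which groups sit at the reacting atoms can be read from the drawing: `COC(=O)[C@@:2]12[C@@H](C)[C@H](Cl)[C@@H:6]([CH:9]=[CH:8]1)[O:1][C:7]2=O>>COC(=O)[C:2]1=[CH:8][CH:9]=[CH:6][C@@H](Cl)[C@@H]1C.O=[C:7]=[O:1]`.

As drawn, from left to right, this step is a retro-Diels-Alder loss of carbon dioxide from the bicyclic adduct of a 2-pyrone and an alkene.

What does C2 carry? It is bonded to four carbons and to no hydrogen: the carbonyl carbon of a methyl ester group, C7, C8, and a ring carbon that bears a methyl group.

What does C6 carry? It is bonded to one hydrogen, to O1, to C9, and to a ring carbon that bears a chlorine atom.

How is the reactant `COC(=O)[C@@:2]12[CH:8]=[CH:9][C@@H:6]([O:1][C:7]1=O)[C@@H](Cl)[C@@H]2C` built? Three bridges of two atoms each join C2 and C6. One is C8 and C9, double-bonded to each other. One is C7 and O1, with C7 also carrying a carbonyl oxygen. The third is the pair of carbons that bear the methyl group and the chlorine atom, bonded to each other.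

Which bonds break? C2-C7 breaks and C6-O1 breaks. C7 departs with both its oxygens as `O=[C:7]=[O:1]`, and O1-C7 rises to a double bond.

What becomes of the carbons left behind? C2-C8 rises to a double bond, C8-C9 drops to a single bond, and C9-C6 rises to a double bond. The product `COC(=O)[C:2]1=[CH:8][CH:9]=[CH:6][C@@H](Cl)[C@@H]1C` is a ring of six carbons, with the ester group on the alkene carbon C2 and the chlorine-bearing carbon bonded to the alkene carbon C6.

The zero of every barrier is the reactant at its lowest located minimum; the structures are the gas-phase ones throughout, and a solvent model is laid on them in single-point calculations; the level is B3LYP-D3(BJ)/def2-SVP throughout, and the kind of energy is electronic.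

This step has a barrier of 31.0 kcal/mol in the gas phase and one of 30.6 kcal/mol in a conductor-like polarizable continuum model of toluene; that makes a shift of -0.4 kcal/mol.

Among the steps counted for the class, 400 in all, the barrier shifts by a median of -0.9 kcal/mol, in eight of ten steps by -1.2 kcal/mol to -0.3 kcal/mol; this step belongs to those counted and lies within that span.

As for a further step of this class, take 0.9 kcal/mol off the value in the gas phase, and the result estimates that step's barrier in the conductor-like model of toluene; the margin that goes with the estimate is 0.6 kcal/mol, the farthest that the span runs from its median; such a margin leaves the continuum model's own error aside; the margin of this class is larger than half of its median shift (0.6 kcal/mol against 0.9 kcal/mol): in eight of ten counted steps the barrier shifts the same way, by -1.2 kcal/mol at one end and -0.3 kcal/mol at the other.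

Carried out on this step, the rule gives 31.0 kcal/mol less 0.9 kcal/mol, that is 30.1 kcal/mol; computed in the conductor-like model of toluene, the barrier is 30.6 kcal/mol, so that 0.5 kcal/mol lies between the two, inside the margin; without the 0.9 kcal/mol of the rule the gap is 0.4 kcal/mol, the smaller of the two: here the 0.9 kcal/mol takes the estimate further off. This step's gas-phase barrier is better taken from ωB97M-V/def2-TZVP, which on the same geometries gives 38.2 kcal/mol.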